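The reaction as drawn is `O=S(=O)(O)OCC/C=C\C/C=C\C[CH:9]=[CH2:3].C1CCC([C:1]#[N+:8][O-:7])CC1>>O=S(=O)(O)OCC/C=C\C/C=C\C[C@@H:9]1[CH2:3][C:1](C2CCCCC2)=[N:8][O:7]1`. On the left, the substrate carries a sulfate group at one end of its chain, two further double bonds within the chain, and a terminal double bond between C9 and C3. Beside it stands the cyclohexyl nitrile oxide, with C1 triply bonded to N8 and a formally negative O7 on N8.

As drawn, the step is a cycloaddition of a nitrile oxide to a terminal alkene.

On the right, C3-C1 and C9-O7 are new bonds, and C3-C9 becomes a single bond. In the product, C1 and N8 are joined by a double bond. The product carries a five-membered ring.

What would somebody expect from these structures? The forecaster was shown the structures, the bonds that change, the method and the questions, but no number. The forecaster judged the terminal alkene to be unactivated, with no strong polar push or pull. It expected the nitrile oxide to bend at C1 and N8, and it judged this distortion to be the main cost.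

The forecaster thought that the acidic hydroxyl of the sulfate tail might bind the nitrile oxide oxygen among the reactants. Such binding would stabilise the reactants more than the transition state, and it would raise the barrier.

For the transition state, the forecaster expected C3-C1 to be the more advanced of the forming bonds. It reasoned that C9-O7 should be the longer of the two, because C9 would be the more hindered carbon.

How high is the step?

The energies and geometries were obtained with OrbMol v2 (a neural network potential). The potential aims to copy ωB97M-V with def2-TZVPD. A small network taught on similar steps at the potential's target DFT level corrected geometries and energies alike.

The scale is gas-phase electronic energy, from the two partners' complex. The overall step carries a -39.4 kcal/mol reaction energy from the first minimum to the last. The saddle point poses a barrier that comes to 21.8 kcal/mol. The blind guess of 16.0 kcal/mol for the barrier was 5.8 kcal/mol too low. The barrier counts from one arrangement and conformer of the partners, and a lower one may exist.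

What of the bonds that the reactants bring? Bond orders (Wiberg) and charges are those of GFN2-xTB. The computation returns a C3-C9 bond order of 1.68 in the transition structure, a C1-N8 bond order of 2.14 and an N8-O7 bond order of 1.28. The forming bonds stand beside them with a C3-C1 bond order of 0.27 and a C9-O7 bond order of 0.18.

The scale for these forming bonds comes with C3-C1 at 1.51 Å at the path's product end and a C9-O7 distance of 1.45 Å at the product end of the path.

And the lengths at the saddle point? The optimised structure shows C3-C1 at 2.19 Å at the transition state. The guess of 2.25 Å for C3-C1 was 0.06 Å too long. The oxygen end of the new ring comes out with C9-O7 measuring 2.28 Å at the transition state. The guess of 2.40 Å for C9-O7 was 0.12 Å too long. A hydrogen bond that is not drawn joins a hydroxyl hydrogen to O7 at all three points.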